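In `CC[N+:7](=[CH2:3])[O-:8].[CH:6]#[CH:5]>>CC[N:7]1[CH2:3][CH:6]=[CH:5][O:8]1`, C3 is a methylene end, double-bonded to N7. N7 carries the ethyl group, O8 and a formal positive charge, and O8 carries a formal negative charge. On the other partner, C5 and C6 share a triple bond and each bears one hydrogen. C3-C6 forms, O8-C5 forms, C5-C6 drops to a double bond and C3-N7 drops to a single bond, so a ring of five atoms closes.

As drawn, from left to right, this step is a 1,3-dipolar cycloaddition of a nitrone to an alkyne.

The forecaster reasoned that the alkyne was unactivated, with no group to lower its empty orbital. It expected a mediocre orbital match with the other partner. Such a match should make the barrier higher than for an activated alkyne. The forecaster expected the triple bond to be reluctant to bend its substituents out of line as well. On the energy of the whole step, the forecaster reasoned that two pi bonds were traded for two sigma bonds. It expected that exchange to release energy. The weak nitrogen-oxygen single bond of the product should temper the gain.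

What follows is electronic energy at ωB97M-V/def2-TZVP on geometries from B3LYP-D3(BJ)/def2-SVP in the gas phase, with each barrier counted from the separated molecules, wherever nothing else is named. The calculation gives a barrier of 13.5 kcal/mol above the separated molecules, in electronic energy at ωB97M-V/def2-TZVP//B3LYP-D3(BJ)/def2-SVP in the gas phase. The blind forecast of 27.0 kcal/mol for the barrier in electronic energy above the separated molecules at ωB97M-V/def2-TZVP//B3LYP-D3(BJ)/def2-SVP in the gas phase came out 13.5 kcal/mol too high.

The next term to consider is vibrational. Zero-point energy is the vibrational energy that a molecule keeps even in its lowest state. With that term included, the climb comes out as a barrier of 15.0 kcal/mol above the separated molecules, in electronic energy with zero-point energy at ωB97M-V/def2-TZVP//B3LYP-D3(BJ)/def2-SVP in the gas phase. Thermal corrections lead next to a barrier of 14.0 kcal/mol above the separated molecules, in enthalpy at ωB97M-V/def2-TZVP//B3LYP-D3(BJ)/def2-SVP in the gas phase. The step to free energy brings a barrier of 25.1 kcal/mol above the separated molecules, in free energy (harmonic, 1 atm) at ωB97M-V/def2-TZVP//B3LYP-D3(BJ)/def2-SVP in the gas phase. A separate treatment of the low modes leaves a barrier of 25.2 kcal/mol above the separated molecules, in free energy (low modes after Grimme, 1 atm) at ωB97M-V/def2-TZVP//B3LYP-D3(BJ)/def2-SVP in the gas phase. A change of standard state then gives a barrier of 23.2 kcal/mol above the separated molecules, in free energy (harmonic, 1 M) at ωB97M-V/def2-TZVP//B3LYP-D3(BJ)/def2-SVP in the gas phase. Both changes applied at once give a barrier of 23.3 kcal/mol above the separated molecules, in free energy (low modes after Grimme, 1 M) at ωB97M-V/def2-TZVP//B3LYP-D3(BJ)/def2-SVP in the gas phase.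

The count can also start elsewhere, at the minimum where the two partners already lie side by side. From there the calculation places a barrier of 19.2 kcal/mol above the complex of the two partners, in electronic energy at ωB97M-V/def2-TZVP//B3LYP-D3(BJ)/def2-SVP in the gas phase. The same starting point, taken in free energy, carries a barrier of 22.4 kcal/mol above the complex of the two partners, in free energy (harmonic, 1 M) at ωB97M-V/def2-TZVP//B3LYP-D3(BJ)/def2-SVP in the gas phase. With the low modes treated separately, the climb stands at a barrier of 21.5 kcal/mol above the complex of the two partners, in free energy (low modes after Grimme, 1 M) at ωB97M-V/def2-TZVP//B3LYP-D3(BJ)/def2-SVP in the gas phase.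

What remains is where the step leads. The step ends with a -44.2 kcal/mol reaction energy between the minima at the two ends of the path, in electronic energy at ωB97M-V/def2-TZVP//B3LYP-D3(BJ)/def2-SVP in the gas phase. Beside it stands a -42.9 kcal/mol reaction energy between the minima at the two ends of the path, in electronic energy at B3LYP-D3(BJ)/def2-SVP in the gas phase. The final figure is a -51.1 kcal/mol reaction energy between the separate, relaxed molecules of the two sides, in electronic energy at ωB97M-V/def2-TZVP//B3LYP-D3(BJ)/def2-SVP in the gas phase. The blind forecast of -41.0 kcal/mol for the reaction energy in electronic energy between the separate, relaxed molecules of the two sides at ωB97M-V/def2-TZVP//B3LYP-D3(BJ)/def2-SVP in the gas phase came out 10.1 kcal/mol too high.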